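What sits at the reacting atoms of `C[NH:1][C@H:9](C#N)CO>>C[NH2+:1][C-:9](C#N)CO`? N1 carries a methyl group and one hydrogen of its own besides its bond to C9, and C9 carries a cyano group, a hydroxymethyl group and H9.

What changes in this step is this: a hydrogen-nitrogen bond forms and a carbon-hydrogen bond breaks; the class of this step holds steps that start from one molecule, taken from two public data sets and computed anew, that share one pattern of such changes with it. The class takes in which changing bonds share an atom and leaves out all else in a structure; in size the members go up to 9 non-hydrogen atoms.

What is the starting molecule? It is `C[NH:1][C@H:9](C#N)CO`, an open-chain secondary amine with no formal charge on any atom. N1 is its amine nitrogen. C9 is drawn as a stereocentre, with four different neighbours: N1, the carbon of the cyano group, the methylene carbon of the hydroxymethyl group, and H9.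

Between which atoms does the hydrogen pass? N1 and C9 are directly bonded, so H9 travels between two neighbouring atoms. C9-H9 breaks and N1-H9 forms in the same step.

What is new in the product? In `C[NH2+:1][C-:9](C#N)CO`, N1 bears two hydrogens and a formal positive charge. C9 bears no hydrogen and a formal negative charge, and with three neighbours left it is no longer drawn as a stereocentre. The two opposite formal charges stand on adjacent atoms of one neutral molecule.

Geometries from B3LYP-D3(BJ)/def2-SVP; on them electronic energies in the gas phase, barriers from the minimum at the reactant end of the path.

Between B3LYP/def2-SVP and B3LYP-D3(BJ)/def2-SVP this step's barrier moves by +0.3 kcal/mol: from 60.8 kcal/mol to 61.1 kcal/mol. Its class, 223 steps computed alike, has a median of -0.2 kcal/mol for that change, with eight of ten from -0.6 kcal/mol to +0.2 kcal/mol: this step lies over the upper end of that span. In the median the class hardly moves, by -0.2 kcal/mol: what matters is the allowance; what carries over to a next step computed alike is the barrier at B3LYP/def2-SVP plus the class's median, with an allowance of 0.4 kcal/mol, as an estimate of the barrier at B3LYP-D3(BJ)/def2-SVP: in the class itself that held for eight of ten or more of the steps. If nothing is added, this step's barrier at B3LYP/def2-SVP is 0.3 kcal/mol off the one at B3LYP-D3(BJ)/def2-SVP; once the median is added the distance is 0.5 kcal/mol (the sum: 60.6 kcal/mol): outside the allowance; on this step the median added makes the miss larger, not smaller. This step belongs to the 223 steps counted.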